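Here is today's problem. Take the rearrangement `C=[C:3]1O[C:5]1(N)[O:1][C:8](C)=O>>C=[C:3](O[C:5](N)=[O:1])[C:8](C)=O`, in which one molecule gives one molecule. How high is the barrier, and what is the reaction energy? For the convention of the answer: unless something else is named, an energy here is an electronic energy at B3LYP-D3/TZVP in the gas phase, and a barrier is counted from the reactant as the data set optimised it on its own. The energies are the RGD1 data set's own, at B3LYP-D3/TZVP; the set assigned the saddle point to this reaction with a trained classifier and reports no path followed from it at a DFT level; bond orders and charges are ours, at B3LYP-D3(BJ)/def2-SVP on the data set's geometries. The data set lists this step in the opposite direction: the side told here as the reactant is the one that it lists as the product, and the barrier told here is counted from the data set's own energies of the saddle point and of that side.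

Begin, as always, with the drawing. What do you see in the reactant `C=[C:3]1O[C:5]1(N)[O:1][C:8](C)=O`? A ring of three atoms: C3, a ring oxygen, and C5. C3 carries a methylene group outside the ring. C5 carries an amino group and the oxygen O1, and O1 is bonded to C8, the carbonyl carbon of an acetyl group. Now look at the product `C=[C:3](O[C:5](N)=[O:1])[C:8](C)=O`. The small ring is gone. C3 keeps its methylene group and the former ring oxygen, and it now holds the acetyl carbon C8. C5 keeps the amino group and the same bridging oxygen, and O1 is now its carbonyl oxygen.

Which bonds have to change, then? Compare the two drawings atom by atom. C5-C3 breaks, and with it the ring opens. C8-O1 breaks, which takes the acetyl group off its oxygen. C3-C8 forms, which puts the acetyl group on carbon. C5-O1 rises to a double bond. Four atoms carry all of this: C3, C5, O1 and C8. Trace them round and you find that the reacting atoms form a ring of four atoms at the transition state.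

That leaves questions which the drawings cannot answer. How does the four-membered arrangement look at the saddle point? How far has each bond changed there? A word on terms before you meet the numbers: by bond order is meant the Wiberg bond order in the IAO basis, by charge the IAO charge, at B3LYP-D3(BJ)/def2-SVP on the data set's geometries.

Take the distances. The calculation gives C5-C3 at 1.77 Å and C8-O1 at 1.64 Å and C3-C8 at 2.11 Å at the transition state. And the bond orders of the two breaking bonds? Here the bond order of C5-C3 at the transition state, 0.41, is smaller than that of C8-O1, 0.57. The new bond appears as C3-C8 with a bond order of 0.31 at the transition state, and the bond that becomes the carbonyl as C5-O1 with a bond order of 1.17.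

How far has each come, as a share of its own change? For the ring bond, C5-C3 stands at 58% of its change in bond order. For the acetyl-oxygen bond, C8-O1 stands at 44% of its change in bond order. For the new carbon-carbon bond, C3-C8 stands at 31% of its change in bond order. On the ring bond and the new bond, the calculation says that at the transition state, C3-C8 is less advanced than C5-C3. Averaging gives you the position of the saddle point: on average the three forming and breaking bonds stand at 45% of their change in bond order at the transition state, and the saddle point is central.

Where does the charge sit on these four atoms? The calculation puts 0.60 e on C5 at the transition state and -0.45 e on O1. On the other pair it puts 0.49 e on C8 and -0.02 e on C3.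

Now the energies, which is what you were asked for. How high is the saddle point? The calculation gives a barrier in electronic energy at B3LYP-D3/TZVP in the gas phase (above the reactant as the data set optimised it on its own) that comes to 45.4 kcal/mol. And where does the product lie? It gives a reaction energy of -38.3 kcal/mol in electronic energy at B3LYP-D3/TZVP in the gas phase (between the molecules of the two sides, each as the data set optimised it on its own). What about the way back? For that the calculation gives an 83.7 kcal/mol reverse barrier in electronic energy at B3LYP-D3/TZVP in the gas phase (above the product as the data set optimised it on its own).

The answer: a barrier of 45.4 kcal/mol in electronic energy at B3LYP-D3/TZVP in the gas phase (above the reactant as the data set optimised it on its own); a reaction energy of -38.3 kcal/mol in electronic energy at B3LYP-D3/TZVP in the gas phase (between the molecules of the two sides, each as the data set optimised it on its own).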